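What sits on the reacting atoms of `CCO[C@H:9]1[O:1][O:7][O:8][C@@H:6]1C`? You find an ethoxy group on C9 and a methyl group on C6, and each of these two carbons also bears one hydrogen. On the other side of the arrow stand `C[CH:6]=[O:8]` and `CCO/[CH:9]=[O+:1]/[O-:7]`. The step drawn here, read from left to right, is a cycloreversion of a primary ozonide to a carbonyl oxide and a carbonyl compound. Now count the ring of the reactant: it has five atoms, with O1, O7 and O8 in a row and C9 bonded directly to C6. What does each product hold? The carbonyl compound is acetaldehyde, with C6 bearing the methyl group and O8 as its carbonyl oxygen. The carbonyl oxide has the ethoxy group on C9, O1 bonded to C9 and O7 bonded to O1; O1 carries the formal positive charge and O7 the formal negative charge. Which bonds are gone? C9-C6 breaks and O7-O8 breaks. And what is new on the product side? C9-O1 rises to a double bond and O8-C6 rises to a double bond. The geometries come from B3LYP-D3(BJ)/def2-SVP and stay the same at both levels; the energies are electronic, in the gas phase; by reaction energy is meant the difference between the separate, relaxed molecules of the two sides. This step's reaction energy is -0.7 kcal/mol at B3LYP-D3(BJ)/def2-SVP and 0.5 kcal/mol at ωB97M-V/def2-TZVP, a shift of +1.2 kcal/mol; so the reaction energy changes sign with the level. Over 31 counted steps of this class, the shift has a median of +3.5 kcal/mol, eight of ten from +2.5 kcal/mol to +4.1 kcal/mol; among those counted, this step lies under that span. With a further step of this class in hand, its reaction energy at B3LYP-D3(BJ)/def2-SVP plus 3.5 kcal/mol stands for the one at ωB97M-V/def2-TZVP; the margin is 1.0 kcal/mol, as far as that span reaches from the median; that margin is on the change of level alone. This step by the rule: -0.7 kcal/mol plus 3.5 kcal/mol comes to 2.8 kcal/mol, where ωB97M-V/def2-TZVP gives 0.5 kcal/mol; 2.3 kcal/mol apart, outside the margin.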